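Student: How can I get a first number for the barrier of this rearrangement from related reactions, and how good is that number?

Tutor: Begin with the bonds. The reactant is `C[C:1](C[CH:4]([NH2:2])[CH:9](C)C)=[O:5]` and the product is `[H]/[N:2]=[CH:4]/C[C:1](C)([OH:5])[CH:9](C)C`. In the reactant C4 carries the amino nitrogen N2 and the isopropyl carbon C9, and a methylene group links C4 to the ketone carbon C1. In the product C9 sits on C1, and the former H2 sits on O5. Two bonds form, C9-C1 and O5-H2. Two bonds break, C4-C9 and N2-H2. Along the way C4-N2 rises to a double bond and C1-O5 drops to a single bond, so an amino ketone turns into an imine that carries a tertiary alcohol. The six reacting atoms C1, O5, H2, N2, C4 and C9 form a ring of six atoms at the transition state. Which other reactions change the same bonds? We come to them in a moment; the case itself comes before them.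

How high is the climb for this molecule? A word on conventions is needed here: barriers are counted from the minimum at the reactant end of the path; unless something else is named they are given in electronic energy, in the gas phase, at ωB97M-V/def2-TZVP//B3LYP-D3(BJ)/def2-SVP. For this reaction the calculation finds a barrier of 74.5 kcal/mol in electronic energy above the minimum at the reactant end of the path at ωB97M-V/def2-TZVP//B3LYP-D3(BJ)/def2-SVP in the gas phase. Between the two ends of the path lies a reaction energy of 10.5 kcal/mol in electronic energy between the minima at the two ends of the path at ωB97M-V/def2-TZVP//B3LYP-D3(BJ)/def2-SVP in the gas phase.

Now to your question about relatives. What do the members share?

What makes these reactions one class: C9-C1 and O5-H2 form, C4-C9 and N2-H2 break, and C4-N2 and C1-O5 change their bond order; one reactant molecule; the RGD1 data set, computed anew at B3LYP-D3(BJ)/def2-SVP. Nothing else is shared by rule. The numbers of the class are counted over 47 of the reactions of this class from the RGD1 data set that we have computed anew, each with a path of our own that joins its two ends.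

Where do their barriers lie? The anchor is a median barrier of the class of 69.4 kcal/mol in electronic energy above the minimum at the reactant end of the path. Toward the bottom of the spread stands a 10th-percentile barrier of the class of 50.7 kcal/mol. The card also holds a median reaction energy of the class of 20.3 kcal/mol in electronic energy.

How does the card do when it is asked about our molecule unseen? Here the class card's estimate of 69.3 kcal/mol for the barrier in electronic energy above the minimum at the reactant end of the path at ωB97M-V/def2-TZVP//B3LYP-D3(BJ)/def2-SVP in the gas phase, made without this reaction, came out 5.2 kcal/mol too low. To judge a single miss you want the card's record over its own set, which is a mean absolute error of 12.1 kcal/mol for the card's own estimate of the barrier in electronic energy (the median of the other members), each member left out in turn.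

The lengths come next. What spread does the new carbon-carbon bond show over the set? It runs from a 10th-percentile C9-C1 length of 1.75 Å at the transition states of the class to a 90th-percentile C9-C1 length of 2.19 Å. The saddle point of our reaction has lengths of 2.18 Å for C9-C1 and 1.63 Å for O5-H2 and 2.52 Å for C4-C9 and 1.07 Å for N2-H2 at the transition state. How do the card's guesses for these four compare? For the migrating carbon, the class card's estimate of 1.97 Å for C9-C1 at the transition state, made without this reaction, came out 0.21 Å too short, and the class card's estimate of 2.38 Å for C4-C9 at the transition state, made without this reaction, came out 0.14 Å too short. For the hydrogen transfer, the class card's estimate of 1.57 Å for O5-H2 at the transition state, made without this reaction, came out 0.06 Å too short, and the class card's estimate of 1.08 Å for N2-H2 at the transition state, made without this reaction, came out 0.01 Å too long.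

How far has the making and breaking come at that point? For this, the bond orders are of Wiberg's kind, in the IAO basis, at B3LYP-D3(BJ)/def2-SVP. By that measure at the transition state, C9-C1 is less advanced than C4-C9, and at the transition state, C9-C1 is further along than O5-H2. As for the two bonds to the hydrogen, at the transition state, N2-H2 and O5-H2 are about equally far along.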